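`CC(=O)c1ccc([C:1]2=[CH:4][C:3](=[O:10])[C:9](=[O:6])[N:2]2C)cc1`

Two bonds have to be broken, N2-C9 and C9-C3, in the reaction as drawn: `CC(=O)c1ccc([C:1]2=[CH:4][C:3](=[O:10])[C:9](=[O:6])[N:2]2C)cc1>>CC(=O)c1ccc(/[C:1]([CH:4]=[C:3]=[O:10])=[N:2]\C)cc1.[C-:9]#[O+:6]`. The step drawn here, read from left to right, is a loss of carbon monoxide from a pyrrole-2,3-dione to an imidoylketene.

The reactant, `CC(=O)c1ccc([C:1]2=[CH:4][C:3](=[O:10])[C:9](=[O:6])[N:2]2C)cc1`, is a five-membered ring of one nitrogen and four carbons. N2 carries a methyl group and is bonded to C1 and C9. C1 bears a para-acetylphenyl group and is double-bonded to C4, a carbon with one hydrogen. C4 is joined to C3, the ketone carbon that carries O10, and C3 is joined to C9, the amide carbon that carries O6 and closes the ring at N2.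

The product side holds two separate molecules: the imidoylketene `C/[N:2]=[C:1](/[CH:4]=[C:3]=[O:10])c1ccc(C(C)=O)cc1` and carbon monoxide `[C-:9]#[O+:6]`. No pair of atoms is bonded on the product side that was apart in the reactant. C9 has three neighbours in the reactant, namely N2, C3 and O6, and one in the product, O6. C9-O6 rises to a triple bond, drawn with a formal negative charge on C9 and a formal positive charge on O6. N2-C1 rises to a double bond, which makes N2 an imine nitrogen with the methyl group as its one substituent. C4-C1 drops to a single bond, and C3-C4 rises to a double bond. C3 is then the central carbon of the ketene unit, with C4 and O10 as its two neighbours.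

The geometries come from B3LYP-D3(BJ)/def2-SVP and stay the same at both levels; electronic energies in the gas phase are used throughout; each reaction energy is taken between the separate, relaxed molecules of the two sides. This step's reaction energy is 37.9 kcal/mol at B3LYP/def2-SVP and 41.3 kcal/mol at B3LYP-D3(BJ)/def2-SVP, a shift of +3.4 kcal/mol. For this class (226 counted steps), the shift has a median of +3.9 kcal/mol, eight of ten from +3.4 kcal/mol to +4.2 kcal/mol; this step, one of those counted, lies at the lower end of that span. As to a further step of the class, the estimate of the reaction energy at B3LYP-D3(BJ)/def2-SVP is the value at B3LYP/def2-SVP plus 3.9 kcal/mol, with a margin of 0.5 kcal/mol, as far as that span reaches from the median; the margin is on the shift between the two levels alone, not on how accurate either level is. This step by the rule: 37.9 kcal/mol plus 3.9 kcal/mol comes to 41.8 kcal/mol; at B3LYP-D3(BJ)/def2-SVP the calculation gives 41.3 kcal/mol, 0.5 kcal/mol away, inside the margin. With the geometries unchanged, a better level, ωB97M-V/def2-TZVP, gives this step a reaction energy of +30.4 kcal/mol.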